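What the forecaster had in front of it was limited: the two structures, the bonds that change, the level, the medium and what was being asked. It had no number of the calculation, neither an energy nor a distance nor a charge. The step it looked at is `C[N:2]=[N+:5]=[N-:6].C[C:9]#[C:4]c1c(F)c(F)c(F)c(F)c1F>>C[n:2]1[n:5][n:6][c:4](-c2c(F)c(F)c(F)c(F)c2F)[c:9]1C`. The step drawn here, read from left to right, is a 1,3-dipolar cycloaddition of an azide to an alkyne. Partner A is `C[N:2]=[N+:5]=[N-:6]`, which bears N2, N5 and N6, and partner B is `C[C:9]#[C:4]c1c(F)c(F)c(F)c(F)c1F`, which bears C4 and C9.

In partner A a methyl group is bonded to N2, and N5 stands between N2 and the terminal N6. In partner B the triple bond joins C9, which carries a methyl group, to C4, which carries a pentafluorophenyl ring. Two bonds form, N2-C9 and N6-C4, and the product holds a five-membered ring of three nitrogen atoms and two carbon atoms. Three questions can be put to these structures: how high the barrier is, how long the two forming bonds are at the saddle point, and where along the path that saddle point lies.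

The forecaster reasoned that the alkyne would have to bend and the azide would have to distort out of linearity before the new bonds could form. The pentafluorophenyl ring was thought to pull density from the alkyne and lower its empty orbital. The forecaster concluded that the barrier would lie somewhat below that of a plain dialkyl alkyne with the same azide. The forecaster expected N6 to attack C4, mistaking that carbon for the more electrophilic end of the alkyne, which with an acceptor ring on C4 is the far carbon, C9. On the forecaster's premise, N6-C4 should be the shorter forming bond at the saddle point. The forecaster expected N2-C9 to be the longer one because it mistook N2 for the less nucleophilic nitrogen, though in an azide this substituted nitrogen is the more nucleophilic end. The forecaster judged that the deformation needed would put the saddle point in the central region of the path.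

The calculation locates a saddle point with a single imaginary frequency of 411i cm-1, and the reacting atoms there form a ring of five atoms. The path runs in one stage. The optimised structure has N2-C9 at 2.15 Å at the transition state. The forecast of 2.30 Å for N2-C9 proved 0.15 Å too long, which counts as a hit. For the other forming bond, the computed geometry has N6-C4 at 2.24 Å. The forecast of 2.15 Å for N6-C4 proved 0.09 Å too short, which counts as a hit. The guess that N6-C4 would be the shorter forming bond does not hold, however: it is the longer of the two. At the far end of the path the two distances stand at N2-C9 at 1.36 Å at the product end of the path and N6-C4 at 1.37 Å.

The energetics come next, and what follows is electronic energy at PBE0-D3(BJ)/def2-TZVP on geometries from B3LYP-D3(BJ)/def2-SVP in the gas phase, with each barrier counted from the complex of the two partners, wherever nothing else is named. For the step as a whole the calculation has a -71.0 kcal/mol reaction energy in electronic energy between the minima at the two ends of the path at PBE0-D3(BJ)/def2-TZVP//B3LYP-D3(BJ)/def2-SVP in the gas phase. For the climb to the saddle point, with the saddle point and the minima on both sides kept as optimised at B3LYP-D3(BJ)/def2-SVP, the barrier in electronic energy above the complex of the two partners in the gas phase comes to 22.5 kcal/mol at B3LYP-D3(BJ)/def2-SVP, 24.1 kcal/mol at B3LYP-D3(BJ)/def2-TZVP, 25.4 kcal/mol at ωB97M-V/def2-TZVP, 27.6 kcal/mol at ωB97X-D/def2-TZVP and 23.1 kcal/mol at PBE0-D3(BJ)/def2-TZVP. The blind forecast of 18.5 kcal/mol for the barrier in electronic energy above the complex of the two partners at PBE0-D3(BJ)/def2-TZVP//B3LYP-D3(BJ)/def2-SVP in the gas phase proved 4.6 kcal/mol too low.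

The frontier orbitals belong to the two molecules before they meet. Partner A has the HOMO of partner A at -7.0 eV at B3LYP-D3(BJ)/def2-SVP and the LUMO of partner A at -0.8 eV at B3LYP-D3(BJ)/def2-SVP. Partner B has the HOMO of partner B at -6.8 eV at B3LYP-D3(BJ)/def2-SVP and the LUMO of partner B at -1.6 eV at B3LYP-D3(BJ)/def2-SVP. Set against each other across the two partners, the gap from the HOMO of partner B to the LUMO of partner A at B3LYP-D3(BJ)/def2-SVP, 6.0 eV, is larger than the gap from the HOMO of partner A to the LUMO of partner B at B3LYP-D3(BJ)/def2-SVP, 5.4 eV.

There remains the position of the saddle point along the path, and for that question bond orders are Wiberg bond orders in the IAO basis and charges are IAO charges, at B3LYP-D3(BJ)/def2-SVP. The forming bonds appear with N2-C9 with a bond order of 0.29 at the transition state and N6-C4 with a bond order of 0.27. Within the partners' own frameworks the same structure carries N2-N5 with a bond order of 1.45, N5-N6 with a bond order of 2.14 and C9-C4 with a bond order of 2.41. In terms of electron flow, partner A has given up 0.03 e of charge at the transition state, and partner B has taken up 0.03 e of charge at the transition state. N2-C9 makes up 44% of the stretching of the two forming bonds in the imaginary mode, and N6-C4 makes up 56% of the stretching of the two forming bonds in the imaginary mode. N2-C9 has made 23% of its change in bond order at the transition state, and N6-C4 has made 20% of its change in bond order. At the transition state, N2-C9 and N6-C4 are about equally far along. The two forming bonds have made 22% of their change in bond order on average at the transition state. The blind forecast that the transition state would be central does not hold: the saddle point is early.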